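A: The forecaster could see the two drawn structures, `C[O:6][C:7](C)(C)[CH2:5][NH2:1]` and `C[O:6][CH2:5][C:7](C)(C)[NH2:1]`, and the list of bonds that change. It could see no energy, no geometry and no bond order.

B: What do the drawings alone say?

A: The amino nitrogen N1 sits on the methylene carbon C5, and the methoxy oxygen O6 sits on C7, the carbon with the two methyl groups. In the product the two have swapped carbons. C7-N1 forms and C5-O6 forms, while C7-O6 breaks and C5-N1 breaks. The reacting atoms form a ring of four.

B: And how did the reasoning toward a barrier go?

A: The forecaster pictured both heteroatoms bridging the carbon-carbon bond in the same step. It reasoned that nothing in a saturated, neutral molecule would help either group to leave or to attack. The forecaster concluded that the barrier should be among the costliest of thermal processes.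

B: Where along the path did it put the saddle point?

A: The forecaster judged the two isomers to be close in energy, so it expected a central transition state. The oxygen should bridge almost evenly, it thought, with both carbon-oxygen contacts stretched alike. The forecaster assumed that C5-O6 would be the slightly longer of the two.

B: Then the geometry. What does the optimised saddle point look like at the oxygen?

A: Start with the bond that is being made: the structure has C5-O6 at 2.29 Å at the transition state. The forecast of 2.05 Å for C5-O6 was 0.24 Å too short.

B: And the bond to the carbon that oxygen is leaving?

A: There the calculation finds C7-O6 at 2.38 Å. On that distance, the forecast of 1.95 Å for C7-O6 was 0.43 Å too short. The guess that C5-O6 would be the slightly longer of the two contacts did not hold: C7-O6 is the longer.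

B: What about the nitrogen side?

A: The saddle point shows C7-N1 at 1.69 Å and C5-N1 at 1.58 Å.

B: Lengths are one measure. How far have the bonds come in bond order?

A: A word on the measure: the charges are IAO charges and the bond orders are of Wiberg's kind, in the IAO basis, at B3LYP-D3(BJ)/def2-SVP. By that count, C7-O6 has covered 91% of the way to its product bond order at the transition state, and C5-O6 has covered 10% of the way to its product bond order. For the nitrogen, C7-N1 has covered 65% of the way to its product bond order, and C5-N1 has covered 25% of the way to its product bond order.

B: Averaged over the four?

A: The four forming and breaking bonds have made 48% of their change in bond order on average. As to the position of the saddle point, the blind forecast that the transition state would be central holds: the saddle point is central.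

B: Now the height. By which convention?

A: For the energies, what follows is electronic energy at ωB97M-V/def2-TZVP on geometries from B3LYP-D3(BJ)/def2-SVP in the gas phase wherever nothing else is named, with each barrier counted from the minimum at the reactant end of the path. The two ends of the path are separated by a -1.8 kcal/mol reaction energy in electronic energy between the minima at the two ends of the path at ωB97M-V/def2-TZVP//B3LYP-D3(BJ)/def2-SVP in the gas phase.

B: And the climb itself?

A: It comes out as a barrier of 81.2 kcal/mol in electronic energy above the minimum at the reactant end of the path at ωB97M-V/def2-TZVP//B3LYP-D3(BJ)/def2-SVP in the gas phase. Set against that, the blind forecast of 70.0 kcal/mol for the barrier in electronic energy above the minimum at the reactant end of the path at ωB97M-V/def2-TZVP//B3LYP-D3(BJ)/def2-SVP in the gas phase was 11.2 kcal/mol too low.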